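`COC(=O)[C:2](C#N)=[N+:7]=[N-:9].CS[CH:1]=[CH2:5]`

Two new bonds have to be made here, C2-C5 and N9-C1, and nothing drawn is broken outright. The partners are the diazo compound `COC(=O)[C:2](C#N)=[N+:7]=[N-:9]` and the vinyl sulfide `CS[CH:1]=[CH2:5]`. C2 carries the ester group and the cyano group, and N9 is the terminal nitrogen of the diazo unit. C1 is the alkene carbon that bears the methylthio group, and C5 is the methylene end. Joining C2 to C5 and N9 to C1 closes the five-membered ring of `COC(=O)[C@@:2]1(C#N)[N:7]=[N:9][C@@H:1](SC)[CH2:5]1`. Along the way C5-C1 drops to a single bond, and C2-N7 drops to a single bond as well. At the saddle point the reacting atoms form a ring of five atoms, with the ester carbonyl group s-cis to the reacting C2-N7 double bond.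

How high is the climb to that saddle point, how does the product stand against the starting pair, and how does each answer depend on the level named with it? A convention comes before any number: unless something else is named, an energy here is an electronic energy at B3LYP-D3(BJ)/def2-SVP in the gas phase, and a barrier is counted from the separated molecules.

For the geometry's own level the calculation finds a 16.8 kcal/mol barrier in electronic energy above the separated molecules at B3LYP-D3(BJ)/def2-SVP in the gas phase. The product side comes with a reaction energy of -22.8 kcal/mol in electronic energy between the separate, relaxed molecules of the two sides at B3LYP-D3(BJ)/def2-SVP in the gas phase.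

Next comes the same method with its dispersion term left off, which yields a 26.1 kcal/mol barrier in electronic energy above the separated molecules at B3LYP/def2-SVP//B3LYP-D3(BJ)/def2-SVP in the gas phase. Beside it stands a reaction energy of -14.5 kcal/mol in electronic energy between the separate, relaxed molecules of the two sides at B3LYP/def2-SVP//B3LYP-D3(BJ)/def2-SVP in the gas phase. As for the term itself, at B3LYP-D3(BJ)/def2-SVP, in electronic energy, the D3(BJ) dispersion term lowers the barrier, counted from the separated molecules, by 9.3 kcal/mol.

What do the two remaining levels say about this saddle point? One of them returns a 22.4 kcal/mol barrier in electronic energy above the separated molecules at ωB97X-D/6-311+G(d,p)//B3LYP-D3(BJ)/def2-SVP in the gas phase, along with a reaction energy of -27.6 kcal/mol in electronic energy between the separate, relaxed molecules of the two sides at ωB97X-D/6-311+G(d,p)//B3LYP-D3(BJ)/def2-SVP in the gas phase. Set against the starting level, going from B3LYP-D3(BJ)/def2-SVP to ωB97X-D/6-311+G(d,p)//B3LYP-D3(BJ)/def2-SVP, in electronic energy in the gas phase, raises the barrier, counted from the separated molecules, by 5.6 kcal/mol.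

The other single point comes out as a 22.7 kcal/mol barrier in electronic energy above the separated molecules at ωB97M-V/def2-TZVP//B3LYP-D3(BJ)/def2-SVP in the gas phase. Its value for the product side is a reaction energy of -27.8 kcal/mol in electronic energy between the separate, relaxed molecules of the two sides at ωB97M-V/def2-TZVP//B3LYP-D3(BJ)/def2-SVP in the gas phase. For the barrier, going from B3LYP-D3(BJ)/def2-SVP to ωB97M-V/def2-TZVP//B3LYP-D3(BJ)/def2-SVP, in electronic energy in the gas phase, raises the barrier, counted from the separated molecules, by 6.0 kcal/mol.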